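`[CoH:5]<-1(<-[P:2](c2ccccc2)(c2ccccc2)c2ccccc2)(<-[CH:1](c2n(c3cc(C)ccc3n2)OCC=C)=[CH2:7]1)(<-[C-:6]#[O+])<-[C-:3]#[O+]`

My organic partner is a benzimidazole with an allyloxy group on one ring nitrogen and a methyl group on its benzene ring. It sits on Co5 through the vinyl group on the ring carbon between the nitrogens, held side-on by C1 and C7. I write the step down. `[CoH:5]<-1(<-[P:2](c2ccccc2)(c2ccccc2)c2ccccc2)(<-[CH:1](c2n(c3cc(C)ccc3n2)OCC=C)=[CH2:7]1)(<-[C-:6]#[O+])<-[C-:3]#[O+]>>[Co:5](<-[P:2](c1ccccc1)(c1ccccc1)c1ccccc1)(<-[C-:6]#[O+])([CH2:7][CH2:1]c1n(OCC=C)c2cc(ccc2n1)C)<-[C-:3]#[O+]`. The step is a hydride shift from cobalt to the inner carbon of a bound alkene. Now I read the metal. At the start Co5 carries triphenylphosphine and two carbon monoxide ligands. H5 sits on Co5 as well, and C1 carries the benzimidazole from start to end. In the final drawing C7 is bonded to Co5 and to C1, while C1 carries the former H5 and the ring. I keep my eye on those atoms. C1-H5 forms, and Co5-H5 and Co5-C1 pass into an agostic contact. Both geometries and energies rest on OrbMol v2, a neural network potential; OrbMol v2 aims to copy ωB97M-V/def2-TZVPD, and a small network taught at this level on similar steps corrected energies and geometries alike.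

What does the drawing leave open? I start with the electrons on the metal: which spin state do I take? All three points were treated as singlets. Does the vinyl group already lie ready to receive H5? The alkene starts turned across the bond from Co5 to H5 and must line up on the way. Where does the phosphine stand against the moving hydrogen? At the start P2 stands beside H5 on Co5, and at the end it still stands beside H5. Does the metal let go of H5 and C1 at the end? The drawing omits it, but at the end H5 and C1 are still held by Co5, an agostic contact. What about other arrangements around the metal? Forms with the ligands rearranged were not computed. And the alkene of the allyloxy group, or another site on the ring? No other reactive group of the molecule was tried. The remaining steps of the cycle were not calculated.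

Now I turn to the shape, beginning with the traveller. Co5-H5 runs from 1.47 Å through 1.50 Å at the top of the barrier to 1.66 Å. C1-H5 is 1.61 Å at the top of the barrier and 1.20 Å in the final form. I look at the metal and the inner carbon next. At the top of the barrier Co5-C1 comes to 2.10 Å; it is 2.05 Å in the starting form and 2.15 Å in the final form. Then I follow the outer carbon. Co5-C7 is 2.04 Å at the top of the barrier and 1.95 Å in the final form. C1-C7 is 1.40 Å in the starting form, 1.41 Å at the top of the barrier and 1.49 Å in the final form. The angle C7-Co5-H5 is 89° at the top of the barrier. I finish the shape with the remaining ligands. Co5-C3 is 1.82 Å in the starting form, 1.76 Å at the top of the barrier and 1.73 Å in the final form. Co5-C6 is 1.76 Å in the starting form, 1.80 Å at the top of the barrier and 1.82 Å in the final form.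

Now I read the energies. Gas-phase electronic energy is meant, measured from the starting form. The step makes me climb a 10.3 kcal/mol barrier. The path was traced from a single initial conformer. Counted from the start, the final form is 6.2 kcal/mol higher. The final form faces a return barrier of 4.1 kcal/mol. I add one last note to my reading. Electronic energies hold no zero-point energy, while a hydrogen moves in this step.

The drawing fixed which carbon ends on cobalt, and the calculation did not choose it.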